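What sits on the reacting atoms in `Fc1ccc([C:5]#[N+:2][O-:8])cc1.FC(F)(F)[C:3]#[CH:7]>>Fc1ccc(-[c:5]2[n:2][o:8][cH:7][c:3]2C(F)(F)F)cc1`? C5 carries a fluorinated benzene ring and is joined to N2, and N2 is joined to O8. As drawn, N2 bears a formal positive charge and O8 a formal negative one. On the other molecule, C3 carries the trifluoromethyl group and C7 carries a hydrogen atom. In the drawn product, C5-C3 forms, O8-C7 forms, and a five-membered ring closes that holds C5, N2, O8, C7 and C3.

As drawn, from left to right, this step is a 1,3-dipolar cycloaddition of a nitrile oxide to an alkyne.

What has to be known about a barrier for this step, ahead of any value? The origin of the structures comes to mind. The saddle point, where the reacting atoms form a ring of five atoms, and the minima on both sides were optimised at B3LYP-D3(BJ)/def2-SVP; each further level is a single point on those geometries. From what zero, and in which kind of energy, does a number count? The setting, unless another is named: electronic energy, B3LYP-D3(BJ)/def2-SVP, the gas phase, with a barrier measured from the separated molecules. How far does the barrier differ at the other levels? And how far does the reaction energy differ?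

With the basis set alone exchanged, from B3LYP-D3(BJ)/def2-SVP to B3LYP-D3(BJ)/6-31G(d)//B3LYP-D3(BJ)/def2-SVP the barrier, counted from the separated molecules, falls by 1.5 kcal/mol; both barriers are in electronic energy in the gas phase. A change of both functional and basis set is the next case, and from B3LYP-D3(BJ)/def2-SVP to M06-2X/6-311+G(d,p)//B3LYP-D3(BJ)/def2-SVP the barrier, counted from the separated molecules, rises by 4.8 kcal/mol; both barriers are in electronic energy in the gas phase. Keeping that functional, with a second basis set, from B3LYP-D3(BJ)/def2-SVP to M06-2X/def2-TZVP//B3LYP-D3(BJ)/def2-SVP the barrier, counted from the separated molecules, rises by 7.3 kcal/mol; both barriers are in electronic energy in the gas phase. A further functional on the original basis set comes next, and from B3LYP-D3(BJ)/def2-SVP to PBE0-D3(BJ)/def2-SVP//B3LYP-D3(BJ)/def2-SVP the barrier, counted from the separated molecules, moves by 0.3 kcal/mol: the two values count as about the same; both barriers are in electronic energy in the gas phase. For the remaining level in the series, from B3LYP-D3(BJ)/def2-SVP to ωB97X-D/def2-TZVP//B3LYP-D3(BJ)/def2-SVP the barrier, counted from the separated molecules, rises by 6.9 kcal/mol; both barriers are in electronic energy in the gas phase.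

What, then, are the barriers themselves? On the geometries optimised at B3LYP-D3(BJ)/def2-SVP, the saddle point's and those of the minima on both sides, the barrier in electronic energy above the separated molecules in the gas phase comes to 6.7 kcal/mol at B3LYP-D3(BJ)/def2-SVP, 5.2 kcal/mol at B3LYP-D3(BJ)/6-31G(d), 11.5 kcal/mol at M06-2X/6-311+G(d,p), 14.0 kcal/mol at M06-2X/def2-TZVP, 7.0 kcal/mol at PBE0-D3(BJ)/def2-SVP and 13.6 kcal/mol at ωB97X-D/def2-TZVP.

Now the reaction energies, in the same order of levels. The starting value is a -86.0 kcal/mol reaction energy at B3LYP-D3(BJ)/def2-SVP in the gas phase, in electronic energy, between the separate, relaxed molecules of the two sides. Next in the series stands a -89.6 kcal/mol reaction energy at B3LYP-D3(BJ)/6-31G(d)//B3LYP-D3(BJ)/def2-SVP in the gas phase, in electronic energy, between the separate, relaxed molecules of the two sides. The following two entries are a -86.2 kcal/mol reaction energy at M06-2X/6-311+G(d,p)//B3LYP-D3(BJ)/def2-SVP in the gas phase, in electronic energy, between the separate, relaxed molecules of the two sides and a -84.2 kcal/mol reaction energy at M06-2X/def2-TZVP//B3LYP-D3(BJ)/def2-SVP in the gas phase, in electronic energy, between the separate, relaxed molecules of the two sides. Then comes a -93.6 kcal/mol reaction energy at PBE0-D3(BJ)/def2-SVP//B3LYP-D3(BJ)/def2-SVP in the gas phase, in electronic energy, between the separate, relaxed molecules of the two sides. The series closes with a -85.4 kcal/mol reaction energy at ωB97X-D/def2-TZVP//B3LYP-D3(BJ)/def2-SVP in the gas phase, in electronic energy, between the separate, relaxed molecules of the two sides.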